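The forecaster thought of a ring meeting an alkene on seeing the two structures. The step as drawn is `C[c:11]1[n:3][n:9][cH:4][n:8][n:5]1.C[C:7](C=O)=[CH2:6]>>C[C@:11]12[N:3]=[N:9][C@H:4]([N:8]=[N:5]1)[CH2:6][C@:7]2(C)C=O`. The step drawn here, read from left to right, is a Diels-Alder reaction of an azine with an alkene. Partner A is `C[c:11]1[n:3][n:9][cH:4][n:8][n:5]1`, which bears N3, C4, N5, N8, N9 and C11, and partner B is `[CH2:6]=[C:7](C)C=O`, which bears C6 and C7.

Partner A is a six-membered ring with four nitrogen atoms, in which C11 carries a methyl group and C4 a hydrogen. Partner B carries a methyl group and a formyl group on C7, and C6 is a methylene end. As drawn, C11-C7 and C4-C6 are the two new bonds, C7-C6 drops to a single bond, and N3-N9 and N5-N8 rise to double bonds. C11 and C4 end up joined by three bridges: two nitrogen pairs and the two former alkene carbons.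

The forecaster reasoned that C11-C7 would be the harder contact to close, with a methyl group on C11 and both a methyl and a formyl group on C7. It also judged C6 to be the better-suited alkene end for pairing with the ring. C4-C6 was expected to be the shorter and more advanced of the forming bonds, and C11-C7 was expected to trail it. The forecaster expected the difference to stay moderate because the two ring carbons should be similarly activated.

The forecaster reasoned that the formyl group should deactivate the alkene for this pairing. It expected a further cost from the quaternary centre at C7. It reasoned its way from those two costs to a figure for the climb above a weakly bound complex.

The forecaster pictured long forming bonds and a ring that was only modestly distorted. It also reasoned that the methyl and formyl substituents should push the bonds to shorten before the saddle point, and it concluded that the transition state would be central.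

What does the calculation locate between the two ends? It has a stationary point with a single imaginary frequency of 489i cm-1, and the path has a single stage.

How far apart are the reacting carbons at the top of the path? The contact at C7 comes in with a C11-C7 distance of 2.39 Å at the transition state. The forecast of 2.45 Å for C11-C7 came out 0.06 Å too long, which counts as a hit. The contact at C6 comes in with a C4-C6 distance of 1.95 Å. The forecast of 2.15 Å for C4-C6 came out 0.20 Å too long. For comparison, the path ends with a C11-C7 distance of 1.59 Å at the product end of the path and a C4-C6 distance of 1.55 Å.

How far have the bonds come by then? By bond order is meant the Wiberg bond order in the IAO basis, by charge the IAO charge, at B3LYP-D3(BJ)/def2-SVP. The optimised structure carries a C11-C7 bond order of 0.25 at the transition state and a C4-C6 bond order of 0.48. Inside the ring, the nitrogen pairs stand at an N5-N8 bond order of 1.61 and an N3-N9 bond order of 1.61. The alkene contributes a C7-C6 bond order of 1.40. C11-C7 has covered 28% of the way to its product bond order, and C4-C6 has covered 50% of the way to its product bond order. The two forming bonds have made 39% of their change in bond order on average. The blind forecast that the transition state would be central does not hold: the transition state is early.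

The sequence of the two contacts comes next. Along the path C4-C6 changes before C11-C7. The motion along the path tells the same thing in its own terms: of the stretching of the two forming bonds in the imaginary mode, C4-C6 makes up 77%.

The frontier orbitals of the separate partners can then be set side by side. The gap from the HOMO of partner A to the LUMO of partner B at B3LYP-D3(BJ)/def2-SVP, 4.7 eV, is larger than the gap from the HOMO of partner B to the LUMO of partner A at B3LYP-D3(BJ)/def2-SVP, 4.1 eV. Between the two molecules, partner B has given up 0.08 e of charge at the transition state, and partner A has taken up 0.08 e of charge at the transition state.

That leaves the energies. Unless something else is named, an energy here is a free energy (harmonic, 1 M) at M06-2X/def2-TZVP on geometries from B3LYP-D3(BJ)/def2-SVP in the gas phase, and a barrier is counted from the complex of the two partners. Between the two ends, the calculation has a reaction energy in free energy (harmonic, 1 M) between the minima at the two ends of the path at M06-2X/def2-TZVP//B3LYP-D3(BJ)/def2-SVP in the gas phase that comes to -4.0 kcal/mol. The climb itself comes out as a 24.4 kcal/mol barrier in free energy (harmonic, 1 M) above the complex of the two partners at M06-2X/def2-TZVP//B3LYP-D3(BJ)/def2-SVP in the gas phase. The blind forecast of 24.0 kcal/mol for the barrier in free energy (harmonic, 1 M) above the complex of the two partners at M06-2X/def2-TZVP//B3LYP-D3(BJ)/def2-SVP in the gas phase came out 0.4 kcal/mol too low, which counts as a hit.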